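`Cl[CH2:1][C:3]([CH:8]=[N+:5]=[N-:9])=[O:6]`

The bonds C1-C8, C1-C3 and C8-N5 are the ones to be made and broken in `Cl[CH2:1][C:3]([CH:8]=[N+:5]=[N-:9])=[O:6]>>[N:9]#[N:5].Cl[CH2:1][CH:8]=[C:3]=[O:6]`. The step drawn here, read from left to right, is a Wolff rearrangement. The reactant is a diazo ketone: the carbonyl carbon C3, double-bonded to O6, carries the chloromethyl carbon C1 on one side and C8 on the other. C8 bears one hydrogen and the diazo group, with a positive formal charge on N5 and a negative one on the terminal N9. In the same step C1-C8 forms, and C1-C3 and C8-N5 break. N5 and N9 end up as dinitrogen, `N#N`, with a triple bond between them. The other product is the ketene `[O:6]=[C:3]=[CH:8][CH2:1]Cl`: C3-C8 rises to a double bond, C8 now bears the chloromethyl group and one hydrogen, and C3 bears only C8 and O6. Both barriers are electronic energies in the gas phase, counted from the reactant at its lowest located minimum, on geometries from B3LYP-D3(BJ)/def2-SVP. At B3LYP-D3(BJ)/def2-SVP this step's barrier is 49.0 kcal/mol, at B3LYP-D3(BJ)/def2-TZVP 42.6 kcal/mol: a move by -6.4 kcal/mol. Of its class 107 steps are computed alike: for them that move has a median of -5.7 kcal/mol, and eight of ten lie between -6.2 kcal/mol and -4.9 kcal/mol: this step lies under the lower end of that span. What carries over to a next step computed alike is the barrier at B3LYP-D3(BJ)/def2-SVP plus the class's median, with an allowance of 0.8 kcal/mol, as an estimate of the barrier at B3LYP-D3(BJ)/def2-TZVP: in the class itself that held for eight of ten or more of the steps. This step itself: 49.0 kcal/mol at B3LYP-D3(BJ)/def2-SVP against 42.6 kcal/mol at B3LYP-D3(BJ)/def2-TZVP, 6.4 kcal/mol apart; with the median added 43.3 kcal/mol, 0.7 kcal/mol apart: within the allowance; the allowance is the longer of the span's two sides from the median, so a step beyond the end nearer the median can still lie within the allowance. This step is one of the 107 steps counted.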